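The question: what happens along the path of `C[N-:1][N+:3]#[C:5]c1ccccc1.c1csc([C:4]#[CH:9])c1>>C[n:1]1[n:3][c:5](-c2ccccc2)[cH:9][c:4]1-c1cccs1`, and how high is its barrier?

Two bonds have to be made, C5-C9 and N1-C4, and none of the drawn bonds has to be broken outright. One partner, `C[N-:1][N+:3]#[C:5]c1ccccc1`, carries a methyl group on N1 and a phenyl group on C5; N1 bears the formal negative charge, N3 bears the formal positive charge, and N3 and C5 are joined by a triple bond. The other partner, `[CH:9]#[C:4]c1cccs1`, is a terminal alkyne: C4 carries a thiophene ring, C9 carries a hydrogen, and C4 and C9 are joined by a triple bond. The product, `C[n:1]1[n:3][c:5](-c2ccccc2)[cH:9][c:4]1-c1cccs1`, has a ring of five atoms: N1, N3, C5, C9 and C4. The methyl group stays on N1, the phenyl group on C5 and the thiophene ring on C4, and C9 keeps its hydrogen. C5-N3 and C9-C4 are triple bonds in the reactants; in the product they are ring bonds, and N3-N1 is a ring bond too. The step drawn here, read from left to right, is a 1,3-dipolar cycloaddition of a nitrile imine to an alkyne.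

Three things are open: where the transition state lies on the path, how high it stands, and what C5-C9 and N1-C4 look like on the way. Some conventions come first. Energies are given in electronic energy at B3LYP-D3(BJ)/def2-SVP in the gas phase, unless something else is named, and a barrier is counted from the complex of the two partners. Bond orders are Wiberg bond orders in the IAO basis and charges are IAO charges. The path runs in one stage.

Where on the path does the transition state lie? The transition state lies at 19% of the stretch of the path in which the bonds change. How far have the bond changes come there? Judged by how far the bond changes have come at the transition state, 15% on average (under 40% early, over 60% late), the transition state is early; the per cent of the stretch says where it lies on the way, which is another measure. How high does the transition state stand? The computed path has a barrier in electronic energy above the complex of the two partners at B3LYP-D3(BJ)/def2-SVP in the gas phase that comes to 11.2 kcal/mol. Beside it stands a barrier in electronic energy above the complex of the two partners at ωB97M-V/def2-TZVP//B3LYP-D3(BJ)/def2-SVP in the gas phase that comes to 13.3 kcal/mol.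

What are the lengths and bond orders of C5-C9 and N1-C4 beyond the transition state? At 25% of the stretch of the path in which the bonds change the electronic energy at B3LYP-D3(BJ)/def2-SVP in the gas phase is 10.7 kcal/mol above the complex of the two partners, with C5-C9 at 2.21 Å (bond order 0.31), N1-C4 at 2.49 Å (0.20). What do C5-C9 and N1-C4 look like where the stretch closes? At 100% of that stretch the energy is -82.2 kcal/mol, with C5-C9 at 1.46 Å (bond order 1.26), N1-C4 at 1.43 Å (1.16). The point at 100% of that stretch is not the path's end: its energy stands 20.2 kcal/mol above the minimum at the product end of the path. The calculation gives a reaction energy of -102.4 kcal/mol in electronic energy between the minima at the two ends of the path at B3LYP-D3(BJ)/def2-SVP in the gas phase.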